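One group is changed and nothing else: `C/[C:1](C1OCCO1)=[S+:2]\[O-:5]` meets `FC(F)(F)[C:9]#[CH:6]` in the trifluoromethyl member and `C[C:9]#[CH:6]` in the methyl member. The group stands on C9, one end of the triple bond, and C6, the other end, carries a hydrogen. Where is C9 in relation to the reacting atoms? The structures have to settle that before anything else is asked, and the drawn reaction is `C/[C:1](C1OCCO1)=[S+:2]\[O-:5].FC(F)(F)[C:9]#[CH:6]>>C[C@@:1]1(C2OCCO2)[S:2][O:5][C:9](C(F)(F)F)=[CH:6]1`. Two bonds form, C1-C6 and O5-C9, and a five-membered ring closes through C1, S2, O5, C9 and C6. C1-S2 drops to a single bond, and C6-C9 goes from triple as drawn to double as drawn. The changed group therefore sits directly on an atom that gains a bond.

That placing leaves several things open. Does the barrier register the group at all? If it does, is the bond at C9 the one that differs between the members, or does C1-C6, at the far end of the triple bond, differ as well? Do the two new bonds grow at an even pace in each member? And where does the step end?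

Each of these needs a number, and numbers need a convention. For everything that comes, unless something else is named, an energy here is an electronic energy at ωB97M-V/def2-TZVP on geometries from B3LYP-D3(BJ)/def2-SVP in the gas phase, and a barrier is counted from the separated molecules. The barrier is the plain place to start, and in the calculation going from the trifluoromethyl member to the methyl member raises the barrier in electronic energy above the separated molecules at ωB97M-V/def2-TZVP//B3LYP-D3(BJ)/def2-SVP in the gas phase by 3.4 kcal/mol, from 20.6 kcal/mol to 24.0 kcal/mol.

A gap between two barriers says nothing yet about the two saddle points themselves, and these have to be looked at separately. Progress along a bond needs a yardstick as well: the bond orders are of Wiberg's kind, in the IAO basis, at B3LYP-D3(BJ)/def2-SVP. Where on the path do the two saddle points stand? Here the transition state is early in both members.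

Now the bonds, beginning at the atom that was changed. How far has O5-C9 come in each member, and how far has C1-C6? The computed structures give the answer: the two members are about the same in the mean share of their change in bond order that the two forming bonds have made, the share of its change in bond order that C1-C6 has made and the share of its change in bond order that O5-C9 has made, all at the transition state. Within the methyl member, C1-C6 is further along than O5-C9 at the transition state of the methyl member.

What of the evenness with which the two bonds change? On this count, the synchronicity at the transition state of the trifluoromethyl member, 0.89, is larger than that at the transition state of the methyl member, 0.75.

Then the end of the step, the closed five-membered ring in each member. Measured between the relaxed molecules, the reaction energy in electronic energy between the separate, relaxed molecules of the two sides at ωB97M-V/def2-TZVP//B3LYP-D3(BJ)/def2-SVP in the gas phase for the trifluoromethyl member, -56.9 kcal/mol, is lower than that for the methyl member, -53.5 kcal/mol.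

One check remains for a sceptic: what do the barriers look like from the method that produced the geometries? On that count, the barrier in electronic energy above the separated molecules at B3LYP-D3(BJ)/def2-SVP in the gas phase for the methyl member, 13.9 kcal/mol, is higher than that for the trifluoromethyl member, 10.7 kcal/mol.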